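`C[Si](C)(C)[CH:7]=[N+:6]=[N-:5].C[C:3]#[C:8]Br`

Note to self, start from the drawing. The diazo carbon C7 carries a trimethylsilyl group and one hydrogen; on the alkyne, C3 carries a methyl group and C8 a bromine. The whole step as drawn: `C[Si](C)(C)[CH:7]=[N+:6]=[N-:5].C[C:3]#[C:8]Br>>C[Si](C)(C)[C@H:7]1[N:6]=[N:5][C:8](Br)=[C:3]1C`. As drawn, from left to right, this step is a 1,3-dipolar cycloaddition of a diazo compound to an alkyne.

The left side is two separate molecules. `C[Si](C)(C)[CH:7]=[N+:6]=[N-:5]` is the silyl diazo compound, a chain of C7, N6 and N5 with a formal plus charge on N6 and a formal minus charge on N5. `C[C:3]#[C:8]Br` is the bromoalkyne, with C3 and C8 joined by a triple bond. The right side is one molecule, `C[C:3]1=[C:8](Br)[N:5]=[N:6][C@@H:7]1[Si](C)(C)C`, a five-membered ring running C7, N6, N5, C8, C3. Two bonds are new on the product side: C7-C3 forms, and N5-C8 forms. No bond is gone outright. C7-N6 drops to a single bond, and C3-C8 is drawn as a double bond in the ring. The formal charges on N6 and N5 are absent in the product. C7 ends up with four different neighbours, namely silicon, hydrogen, N6 and C3, and the product is drawn with one configuration at that carbon.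

The comparison is of electronic energies in the gas phase; each reaction energy is taken between the separate, relaxed molecules of the two sides; only the level of the energy changes: the geometries are those of B3LYP-D3(BJ)/def2-SVP. This step's reaction energy is -59.1 kcal/mol at B3LYP-D3(BJ)/def2-SVP and -53.7 kcal/mol at B3LYP-D3(BJ)/def2-TZVP; the shift is +5.4 kcal/mol. For this class (479 counted steps), the median shift is +5.4 kcal/mol, with eight of ten between +4.5 kcal/mol and +7.5 kcal/mol; among those counted, this step lies inside that span. For a further step in this class, add 5.4 kcal/mol to its reaction energy at B3LYP-D3(BJ)/def2-SVP to estimate the one at B3LYP-D3(BJ)/def2-TZVP, allowing 2.1 kcal/mol (how far the span above reaches from its median); the margin tells how well the one level can stand in for the other in this class, not how accurate either is. Worked on this step, -59.1 kcal/mol plus 5.4 kcal/mol makes -53.7 kcal/mol: the value at B3LYP-D3(BJ)/def2-TZVP, to the tenth.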